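I start from the drawing. The reaction is `C=C[N:1]=[N+:2]=[N-:4].c1cc(C[C:5]#[CH:8])co1>>C=C[n:1]1[n:2][n:4][c:5](Cc2ccoc2)[cH:8]1`. That is the vinyl member, with the azide `C=C[N:1]=[N+:2]=[N-:4]` and the alkyne `[CH:8]#[C:5]Cc1ccoc1`. The other member swaps the azide for `C[N:1]=[N+:2]=[N-:4]`. The alkyne stays. So one group changes, and I pin down where it sits. It sits on N1. N1 is a reacting atom: N1-C8 forms, and N4-C5 forms in the same step. So the changed group stands directly on an atom that gains a bond. C8 carries a hydrogen. C5 carries the methylene link to the furan ring, and that part is common to both members. The ring that closes has five atoms: N1, N2, N4, C5 and C8.

What does the swap do? The forecaster reasoned that a vinyl group on N1 would conjugate with the azide in the reactant. It reasoned that this would lower the energy of the separated azide. The forecaster expected that conjugation to be interrupted at the transition state. The forecaster thought that a methyl group would have no such conjugation. It concluded that the vinyl group would stabilise the reactant more than the transition state. It also expected a small opposite electronic effect from the vinyl group, outweighed by the conjugation. The forecaster expected the methyl member to have the lower barrier, and it guessed a size for the gap.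

Energies are given in electronic energy at ωB97M-V/def2-TZVP//B3LYP-D3(BJ)/def2-SVP in the gas phase and a barrier is counted from the separated molecules, unless something else is named. The blind forecast that the methyl member would have the lower barrier holds: the barrier in electronic energy above the separated molecules at ωB97M-V/def2-TZVP//B3LYP-D3(BJ)/def2-SVP in the gas phase for the vinyl member, 20.4 kcal/mol, is higher than that for the methyl member, 19.3 kcal/mol. On the size of the gap, the blind forecast of 2.0 kcal/mol for the gap by which the methyl member would lie below the other, both barriers taken in electronic energy above the separated molecules at ωB97M-V/def2-TZVP//B3LYP-D3(BJ)/def2-SVP in the gas phase, came out 0.9 kcal/mol too large, which counts as a hit. In the calculation, the barrier in electronic energy above the separated molecules at ωB97M-V/def2-TZVP//B3LYP-D3(BJ)/def2-SVP in the gas phase of the vinyl member lies 1.1 kcal/mol above that of the methyl member.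

Now I look at each transition state, and I go bond by bond. Bond orders are Wiberg bond orders in the IAO basis and charges are IAO charges, at B3LYP-D3(BJ)/def2-SVP. The group stands on N1. The bond I ask about is N1-C8, and beside it stands N4-C5. At the transition state of the methyl member, N1-C8 and N4-C5 are about equally far along. I turn to the other member. N4-C5 and N1-C8 are about equally far along at the transition state of the vinyl member. Next comes the place on the path: the transition state is early in both members. I check the remaining measures of the two saddle points. The two members are about the same in the mean share of their change in bond order that the two forming bonds have made, the charge on C8, the charge on C5 and the synchronicity, all at the transition state.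

Charge on the nitrogen ends is what I have left to compare. On the group's own atom I note -0.19 e on N1 at the transition state of the methyl member beside -0.17 e on N1 at the transition state of the vinyl member. At the other end of the azide, the charge on N4 at the transition state of the methyl member, -0.18 e, is more negative than that at the transition state of the vinyl member, -0.15 e.

Where does each step end? The reaction energy in electronic energy between the separate, relaxed molecules of the two sides at ωB97M-V/def2-TZVP//B3LYP-D3(BJ)/def2-SVP in the gas phase for the vinyl member, -74.0 kcal/mol, is higher than that for the methyl member, -77.1 kcal/mol.

One check remains. The barrier in electronic energy above the separated molecules at B3LYP-D3(BJ)/def2-SVP in the gas phase for the methyl member, 13.7 kcal/mol, and that for the vinyl member, 14.0 kcal/mol, are about the same.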